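Which bonds change in the step below, and what is its barrier in two calculations, set beside the steps of its class? In `CC(=O)[N-:1][N+:4](C)=[CH2:5]`, N1 carries an acetyl group and the formal negative charge, and its neighbour N4 carries a methyl group, the formal positive charge and a double bond to the methylene end C5. In `COC(=O)O[CH:6]=[CH2:3]`, C6 carries a hydrogen, the methoxycarbonyloxy group through its oxygen, and a double bond to the methylene end C3. The whole step is `CC(=O)[N-:1][N+:4](C)=[CH2:5].COC(=O)O[CH:6]=[CH2:3]>>COC(=O)O[C@H:6]1[N:1](C(C)=O)[N:4](C)[CH2:5][CH2:3]1`. The step drawn here, read from left to right, is a 1,3-dipolar cycloaddition of an azomethine imine to an alkene. Two bonds form: C5-C3 joins the two methylene ends, and N1-C6 joins the nitrogen with the acetyl group to the carbon with the methoxycarbonyloxy group. C5-N4 drops to a single bond, and C3-C6 drops to a single bond. The product `COC(=O)O[C@@H:6]1[CH2:3][CH2:5][N:4](C)[N:1]1C(C)=O` is neutral, with no formal charge left on N1 or N4, and it holds a new five-membered ring with the two nitrogens as neighbours. C6 now bears N1 and is a stereocentre, drawn in one configuration. On geometries from B3LYP-D3(BJ)/def2-SVP throughout: electronic energies in the gas phase, with barriers from the separated molecules. The path computed for this step runs through the endo saddle point. From B3LYP-D3(BJ)/def2-SVP to B3LYP-D3(BJ)/def2-TZVP this step's barrier goes from 5.9 kcal/mol to 12.2 kcal/mol: by +6.3 kcal/mol. Eight of ten of the 97 steps of its class computed alike show a move between +3.5 kcal/mol and +5.0 kcal/mol, with a median of +4.2 kcal/mol: this step lies over the upper end of that span. For a next step computed alike expect the barrier at B3LYP-D3(BJ)/def2-TZVP within 0.8 kcal/mol of its barrier at B3LYP-D3(BJ)/def2-SVP plus the class's median: of the steps counted, eight of ten or more bear that out. With nothing added this step's barriers at B3LYP-D3(BJ)/def2-SVP and at B3LYP-D3(BJ)/def2-TZVP lie 6.3 kcal/mol apart; with the median added the sum reads 10.1 kcal/mol and misses by 2.1 kcal/mol: outside the allowance. This step belongs to the 97 steps counted.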